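In `O=[S@@:1]1[O:9][CH2:3][CH:5]=[CH:4][C@@H:6]1c1c(F)c(F)c(F)c(F)c1F>>O=[S:1]=[O:9].Fc1c(F)c(F)c(/[CH:6]=[CH:4]/[CH:5]=[CH2:3])c(F)c1F`, C6-S1 and C3-O9 are the bonds that have to break. Three double bonds have to be made: C6-C4 rises to a double bond, C5-C3 rises to a double bond and O9-S1 rises to a double bond, while C4-C5 drops to a single bond. The step drawn here, read from left to right, is a retro-hetero-Diels-Alder loss of sulfur dioxide from a sultine to a diene.

What does the reactant hold at these atoms? It is a six-membered ring of S1, O9, C3, C5, C4 and C6. S1 is a sulfur bearing an unlabelled oxygen outside the ring, and it is bonded to O9 and to C6. O9 is joined to the methylene carbon C3, C3 to C5, and C5 to C4 by the one carbon-carbon double bond of the ring. C6 carries one hydrogen and a pentafluorophenyl group, a benzene ring with fluorine at all five positions beside its link to C6. S1 and C6 are both stereocentres as drawn.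

What is new on the product side? S1 now stands in a separate molecule, sulfur dioxide, bearing O9 and the unlabelled oxygen and bonded to carbon nowhere. The other product is an open chain: C3 is now a terminal methylene, and C6 bears the pentafluorophenyl group on a double bond drawn trans.

What do the reacting atoms form at the saddle point? They form a ring of six atoms, and the transition state is endo.

Gas phase, electronic energies, barriers from the reactant at its lowest located minimum; the geometries come from B3LYP-D3(BJ)/def2-SVP.

From M06-2X/def2-TZVP to ωB97M-V/def2-TZVP this step's barrier goes from 23.4 kcal/mol to 23.8 kcal/mol: by +0.4 kcal/mol. Among the 82 steps of its class computed alike the median move is -0.1 kcal/mol; between -0.9 kcal/mol and +0.4 kcal/mol lie eight of ten: this step lies at the upper edge of that span. A small median move, -0.1 kcal/mol: what counts on a next step of this class computed alike is the allowance, 0.8 kcal/mol around the barrier at M06-2X/def2-TZVP with the median added: it held in eight of ten or more of these steps. For this step too the sum came within the allowance: 23.3 kcal/mol, 0.5 kcal/mol from its barrier at ωB97M-V/def2-TZVP; with nothing added the two barriers lie 0.4 kcal/mol apart; this step is one of the 82 steps counted.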